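`CC(=O)[C:9](C)=[N+:4]=[N-:1].CN(C)C(=O)[C:3]#[N:6]`

C9 carries a methyl group and an acetyl group, and the chain N4 and N1 runs on from it. C3 carries a dimethylamide group through its carbonyl carbon and is triply bonded to N6. The whole step as drawn is `CC(=O)[C:9](C)=[N+:4]=[N-:1].CN(C)C(=O)[C:3]#[N:6]>>CC(=O)[C@:9]1(C)[N:4]=[N:1][N:6]=[C:3]1C(=O)N(C)C`.

The step drawn here, read from left to right, is a 1,3-dipolar cycloaddition of a diazo compound to a nitrile.

Partner A is `CC(=O)[C:9](C)=[N+:4]=[N-:1]`, which bears N1, N4 and C9, and partner B is `CN(C)C(=O)[C:3]#[N:6]`, which bears C3 and N6.

Which atoms have to meet? The two ends of partner A, C9 and N1, meet C3 and N6 of partner B. Two bonds form, C9-C3 and N1-N6, and a ring of five atoms closes in the product. C9-N4 drops to a single bond, while C3-N6 is drawn triple on the left and double on the right.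

How long are the two new bonds at the saddle point? The optimised structure has C9-C3 at 1.96 Å and N1-N6 at 2.20 Å at the transition state. Next comes C9-C3 measuring 1.50 Å at the product end of the path, with N1-N6 measuring 1.46 Å.

The next questions need bond orders and charges: the charges are IAO charges and the bond orders are of Wiberg's kind, in the IAO basis, at B3LYP-D3(BJ)/def2-SVP. How far has each new bond come? C9-C3 stands at 46% of its change in bond order at the transition state, and N1-N6 stands at 32% of its change in bond order.

What of the bonds already present? That structure also has C9-N4 with a bond order of 1.12, beside C3-N6 with a bond order of 2.41 and N4-N1 with a bond order of 2.33.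

Where does this point lie between reactant and product? On average the two forming bonds stand at 39% of their change in bond order. The saddle point is early, and the path runs in one stage.

Which partner gives up electrons on the way there? Partner A has given up 0.18 e of charge at the transition state, and partner B has taken up 0.18 e of charge at the transition state. The frontier orbitals offer a comparison of the two possible pairings: the gap from the HOMO of partner B to the LUMO of partner A at B3LYP-D3(BJ)/def2-SVP, 5.5 eV, is larger than the gap from the HOMO of partner A to the LUMO of partner B at B3LYP-D3(BJ)/def2-SVP, 5.0 eV.

Energies enter now, and barriers are counted from the separated molecules; unless something else is named they are given in free energy (harmonic, 1 M), in the gas phase, at ωB97M-V/def2-TZVP//B3LYP-D3(BJ)/def2-SVP. What does it cost to bend each partner into shape? The electronic distortion energy of partner A at B3LYP-D3(BJ)/def2-SVP in the gas phase, 27.5 kcal/mol, is larger than that of partner B, 13.0 kcal/mol. How do the costs and the attraction between the bent partners combine? The 27.5 kcal/mol of electronic energy to distort partner A, the 13.0 kcal/mol of electronic energy to distort partner B and the electronic interaction energy of -25.8 kcal/mol between them add up to the barrier of 14.7 kcal/mol in electronic energy above the separated molecules at B3LYP-D3(BJ)/def2-SVP in the gas phase.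

How high is the barrier? The calculation gives a barrier in free energy (harmonic, 1 M) above the separated molecules at ωB97M-V/def2-TZVP//B3LYP-D3(BJ)/def2-SVP in the gas phase that comes to 30.8 kcal/mol.

Where does the step end? In the calculation, it ends with a reaction energy of 4.5 kcal/mol in free energy (harmonic, 1 M) between the separate, relaxed molecules of the two sides at ωB97M-V/def2-TZVP//B3LYP-D3(BJ)/def2-SVP in the gas phase.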